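`C[CH:9]=[N+:2]=[N-:8].COC(=O)[C:1]1=[CH:6]C(=O)C=CC1=O`

We have two bonds to make on this board, C9-C1 and N8-C6, and the reaction as drawn is `C[CH:9]=[N+:2]=[N-:8].COC(=O)[C:1]1=[CH:6]C(=O)C=CC1=O>>COC(=O)[C@:1]12C(=O)C=CC(=O)[C@H:6]1[N:8]=[N:2][C@H:9]2C`. Nothing breaks outright. C9-N2 drops to a single bond, and C1-C6 drops to a single bond as well. As drawn, from left to right, this step is a 1,3-dipolar cycloaddition of a diazo compound to an alkene.

Let us read the atoms off the drawing. In the diazo compound, C9 carries a methyl group and a hydrogen, N2 is the middle nitrogen with the formal positive charge, and N8 is the terminal nitrogen with the formal negative charge. In the other molecule, C1 and C6 are the two carbons of a double bond in a six-membered ring. C1 carries the ester group and C6 carries a hydrogen. Each of the two stands next to a ring carbonyl carbon, and the remaining two ring carbons share a second double bond, which stays as drawn.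

On the right of the arrow, C9 is tied to C1 and N8 is tied to C6, so a new five-membered ring closes from C1, C6, N8, N2 and C9. It shares C1-C6 with the six-membered ring. C1 now holds four carbon neighbours: the ester carbon, a ring carbonyl carbon, C6 and C9. The formal charges on N2 and N8 are gone, and those two nitrogens sit in the new ring with a double bond drawn between them.

For the numbers that now come, energies are given in electronic energy at B3LYP-D3(BJ)/def2-SVP in the gas phase, unless something else is named, and a barrier is counted from the complex of the two partners. Likewise, the bond orders are of Wiberg's kind, in the IAO basis and the charges are IAO charges.

We follow the path from the reactant end and keep our eyes on C9 and C1, and on N8 and C6. 26% into the stretch of the path in which the bonds change, the electronic energy at B3LYP-D3(BJ)/def2-SVP in the gas phase stands at 7.5 kcal/mol above the complex of the two partners; C9-C1 is 2.52 Å long (bond order 0.13), N8-C6 is 2.44 Å long (0.13).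

Where does the transition state lie? The transition state lies at 50% of the stretch of the path in which the bonds change. How high does it stand? The calculation gives an 11.5 kcal/mol barrier in electronic energy above the complex of the two partners at B3LYP-D3(BJ)/def2-SVP in the gas phase. Beside that figure stands a 10.7 kcal/mol barrier in electronic energy above the complex of the two partners at ωB97M-V/def2-TZVP//B3LYP-D3(BJ)/def2-SVP in the gas phase.

How far have the bond changes come at that point? Judged by how far the bond changes have come at the transition state, 36% on average (under 40% early, over 60% late), the transition state is early; the per cent of the stretch says where it lies on the way, which is another measure. The path has a single stage.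

Now we look at C9-C1 and N8-C6 again. 98% into the stretch of the path in which the bonds change, the electronic energy at B3LYP-D3(BJ)/def2-SVP in the gas phase stands at 11.1 kcal/mol below the complex of the two partners; C9-C1 is 1.63 Å long (bond order 0.89), N8-C6 is 1.60 Å long (0.89). At 98% of that stretch the path is not yet at its end: the energy there lies 6.2 kcal/mol above the minimum at the product end of the path. The whole path has a -17.3 kcal/mol reaction energy in electronic energy between the minima at the two ends of the path at B3LYP-D3(BJ)/def2-SVP in the gas phase. For steps much like this one the more reliable ωB97M-V/def2-TZVP puts the reaction energy about 11 kcal/mol lower than B3LYP-D3(BJ)/def2-SVP does, which would make it about -28 kcal/mol for this step.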